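`C[C:5](=O)[O:3]/[CH:7]=[C:4](/CC#N)[C:6](C)=[O:8]>>C[C:5](=O)[O:8]/[C:6](C)=[C:4](/CC#N)[CH:7]=[O:3]`

`CCC/[C:4](=[CH:7]/[O:3][C:5](C)=O)[C:6](C)=[O:8]>>CCC/[C:4]([CH:7]=[O:3])=[C:6](\C)[O:8][C:5](C)=O`

Each of the two reactions drawn here, read from left to right, is a 1,5-shift of an acyl group between the two oxygens of an enol ester of a 1,3-dicarbonyl compound.

Both reactions start from the same core. C4 is the middle carbon of a three-carbon stretch: on one side it carries C6, the carbon of a methyl ketone with its oxygen O8; on the other it is double-bonded to C7, a carbon with one hydrogen whose oxygen O3 carries an acetyl group through the acetyl carbon C5. In the cyanomethyl member and the propyl member alike, the acetyl group crosses from one oxygen to the other: O8-C5 forms and O3-C5 breaks. The bonds in between reshuffle: C4-C7 drops to a single bond, C6-C4 rises to a double bond, C7-O3 rises to a double bond and O8-C6 drops to a single bond. One group is changed, and it sits on C4. The cyanomethyl member has a methylene bearing a cyano group there; the propyl member has a straight chain of three carbons. C4 is in neither the forming nor the breaking bond, and it stands two bonds from O3 and two bonds from O8. Each product is again an enol ester, now of the former ketone, and it carries an aldehyde on C4 with C7 as its carbon.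

A gap is called only where it is larger than 1.0 kcal/mol; the numbers compared are electronic energies at B3LYP-D3(BJ)/def2-SVP; the two barriers have the same kind of zero: the reactant at its lowest located minimum; no structure is optimised anew in the solvent model: the geometries are the gas-phase ones.

In the gas phase the barrier is 18.0 kcal/mol for the cyanomethyl member and 16.7 kcal/mol for the propyl member: the two lie 1.3 kcal/mol apart, and the propyl member has the lower barrier.

In a conductor-like polarizable continuum model of acetonitrile, the cyanomethyl member has a barrier of 18.0 kcal/mol and the propyl member one of 17.1 kcal/mol, a gap of 0.9 kcal/mol: too close to call.

The cyanomethyl member's barrier moves by 0.0 kcal/mol from the gas phase to the conductor-like model of acetonitrile, the propyl member's by +0.4 kcal/mol; taken as the propyl member's barrier less the cyanomethyl member's, the gap is -1.3 kcal/mol in the gas phase and -0.9 kcal/mol in the conductor-like model of acetonitrile, a move of 0.4 kcal/mol.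

For the 311 pairs counted in this class, which 235 reactions make up, the median size of a barrier's move is 0.5 kcal/mol, that of a gap's move 0.3 kcal/mol; 0.8 kcal/mol or less is the move of eight gaps in ten; of the 175 pairs whose gap is called in the gas phase, the order in the conductor-like model of acetonitrile is the same in 149, the reverse in none and too close to call in 26; the count takes in this pair too.

If a further pair of this class is in question, the gap in the gas phase carries over to the conductor-like model of acetonitrile as it is, within 0.8 kcal/mol in eight cases of ten; the barriers themselves move somewhat further: 0.5 kcal/mol in the median against 0.3 kcal/mol, less than twice as far; the 0.8 kcal/mol comes from the spread of the gaps' moves and says nothing of the error of the continuum model.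

Here the gap moves by 0.4 kcal/mol, which is within the allowance of 0.8 kcal/mol; the propyl member has the lower barrier in the gas phase; in the conductor-like model of acetonitrile the two are too close to call.

How often such an estimate holds was counted on some computed cases of the class; for further cases it may hold less often.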